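The methyl member is `N#CC[N:9]=[N+:3]=[N-:5].C[C:7](C)=[CH2:4]>>C[C:7]1(C)[N:9](CC#N)[N:3]=[N:5][CH2:4]1`, and the hydroxymethyl member is `N#CC[N:9]=[N+:3]=[N-:5].C[C:7](CO)=[CH2:4]>>C[C@:7]1(CO)[N:9](CC#N)[N:3]=[N:5][CH2:4]1`.

One class holds both reactions shown: taken from left to right as drawn, either one is a 1,3-dipolar cycloaddition of an azide to an alkene.

Both members start from the same azide. Its cyanomethyl group stands on N9, N3 is the central nitrogen of the chain with a formal positive charge, and N5 is the terminal nitrogen with a formal negative charge. The second molecule on each left-hand side is an alkene whose double bond joins the methylene carbon C4 to C7, and C7 carries a methyl group in both. The right-hand side of each member is a single molecule, a ring of five atoms running C7, N9, N3, N5, C4 and closing back to C7. This ring has two bonds that the left-hand side lacks, N9-C7 and N5-C4. N9-N3 drops to a single bond, C7-C4 drops to a single bond, and the formal charges on N3 and N5 are gone. No pair of atoms bonded on the left-hand side comes apart. The one changed group is the remaining substituent on C7: a methyl group in the methyl member, a hydroxymethyl group in the hydroxymethyl member. It stands directly on C7, an atom whose bonds change, as a substituent of the alkene carbon on the left-hand side and of the ring carbon bonded to N9 and C4 on the right-hand side.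

Only the kind of energy changes; level and medium stay B3LYP-D3(BJ)/def2-SVP and the gas phase; which member has the lower, that is the more negative, reaction energy is said only for differences above 1.0 kcal/mol; reactants and products keep the structures optimised at B3LYP-D3(BJ)/def2-SVP, where their harmonic frequencies are computed as well; for both members the reaction energy is taken between the separate, relaxed molecules of the two sides, right-hand side less left-hand side; each free energy is that of ideal gases at 1 atm and 298.15 K; a product that is one molecule has less free motion than the two reactants had, and only the free energy counts that loss of entropy.

In electronic energy the reaction energy of the methyl member is -30.1 kcal/mol and that of the hydroxymethyl member -33.8 kcal/mol: a difference of 3.7 kcal/mol, and the hydroxymethyl member lies lower.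

The reaction energies in free energy are -12.3 kcal/mol (the methyl member) and -15.4 kcal/mol (the hydroxymethyl member); the two differ by 3.1 kcal/mol, with the hydroxymethyl member the lower.

Subtracting the methyl member's reaction energy from the hydroxymethyl member's gives the energy of a formal exchange: the hydroxymethyl member's reaction forwards, the methyl member's backwards.

On going from electronic energy to free energy the reaction energy of the methyl member shifts by +17.8 kcal/mol, the one of the hydroxymethyl member by +18.4 kcal/mol; the difference was -3.7 kcal/mol and becomes -3.1 kcal/mol: a change of 0.6 kcal/mol.

Within the class (490 counted pairs from 505 reactions), by size, reaction energies shift by 17.6 kcal/mol in the median and differences change by 0.4 kcal/mol; eight in ten differences change by no more than 0.7 kcal/mol; a lower member is named in electronic energy in 350 pairs; in free energy that member stays lower in 320, gives way in 1, and the call is too close in 29; this pair was itself counted.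

Looking ahead to the next pair of this class, take the difference in free energy to be its value in electronic energy: within 0.7 kcal/mol of that value eight times out of ten; in 320 of the 350 ranked pairs the lower member stays the same; for a single reaction energy the median shift is 17.6 kcal/mol, two times the difference's 0.4 kcal/mol or more; what is measured is the change of the kind of energy, not the error of the harmonic treatment.

For this pair the rule is off by 0.6 kcal/mol, a miss within the 0.7 kcal/mol that covers eight pairs in ten; the ranking is the same both times: the hydroxymethyl member lies lower in electronic energy and in free energy.

How often such an estimate holds was counted on some computed cases of the class; for further cases it may hold less often.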